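In `N#CC[C:7]#[N+:6][S-:3].C/[CH:1]=[N:5]/c1ccc([N+](=O)[O-])cc1>>C[C@@H:1]1[C:7](CC#N)=[N:6][S:3][N:5]1c1ccc([N+](=O)[O-])cc1` two bonds have to be made, C7-C1 and S3-N5, and no bond is drawn as breaking outright. C7-C1 joins the carbon of the nitrile sulfide `N#CC[C:7]#[N+:6][S-:3]` to the imine carbon of `C/[CH:1]=[N:5]/c1ccc([N+](=O)[O-])cc1`, and S3-N5 joins the sulfur to the imine nitrogen. Among the bonds that stay, C1-N5 drops to a single bond; C7-N6 is drawn as a triple bond on the left and as a double bond on the right. The product `C[C@@H:1]1[C:7](CC#N)=[N:6][S:3][N:5]1c1ccc([N+](=O)[O-])cc1` carries a five-membered ring of C1, C7, N6, S3 and N5, with the methyl group on C1, the cyanomethyl group on C7 and the nitrophenyl group on N5.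

The step drawn here, read from left to right, is a 1,3-dipolar cycloaddition of a nitrile sulfide to an imine. This way round is one of two ways in which these two partners could add; calculation alone does not settle which way such partners take in an experiment.

The saddle point of this step and the minima on both sides were optimised at B3LYP-D3(BJ)/def2-SVP in the gas phase; every other level below is a single point on those geometries. Two questions are open. How high does the saddle point stand above the separated molecules at each level, and what does the reaction energy come to at each?

The setting, unless another is named: electronic energy, B3LYP-D3(BJ)/def2-SVP, the gas phase, with a barrier measured from the separated molecules. Keeping the structures of the saddle point and of the minima on both sides as B3LYP-D3(BJ)/def2-SVP gave them, the barrier in electronic energy above the separated molecules in the gas phase is 7.7 kcal/mol at B3LYP-D3(BJ)/def2-SVP, 19.0 kcal/mol at B3LYP/6-31G(d), 18.2 kcal/mol at B3LYP/def2-SVP, 11.0 kcal/mol at B3LYP-D3(BJ)/def2-TZVP, 14.9 kcal/mol at ωB97X-D/6-311+G(d,p) and 16.2 kcal/mol at ωB97X-D/def2-TZVP.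

Now the reaction energies, taken in the same order of levels. At the level of the geometry itself, the calculation assigns the step a reaction energy of -33.7 kcal/mol between the separate, relaxed molecules of the two sides, in electronic energy at B3LYP-D3(BJ)/def2-SVP in the gas phase. Keeping that functional and changing the basis set, the step comes with a reaction energy of -31.5 kcal/mol between the separate, relaxed molecules of the two sides, in electronic energy at B3LYP-D3(BJ)/def2-TZVP//B3LYP-D3(BJ)/def2-SVP in the gas phase. Leaving out the dispersion term, the calculation has a reaction energy of -21.3 kcal/mol between the separate, relaxed molecules of the two sides, in electronic energy at B3LYP/6-31G(d)//B3LYP-D3(BJ)/def2-SVP in the gas phase, and then a reaction energy of -23.1 kcal/mol between the separate, relaxed molecules of the two sides, in electronic energy at B3LYP/def2-SVP//B3LYP-D3(BJ)/def2-SVP in the gas phase. The remaining two levels close the series, with a reaction energy of -35.5 kcal/mol between the separate, relaxed molecules of the two sides, in electronic energy at ωB97X-D/6-311+G(d,p)//B3LYP-D3(BJ)/def2-SVP in the gas phase, and with a reaction energy of -37.4 kcal/mol between the separate, relaxed molecules of the two sides, in electronic energy at ωB97X-D/def2-TZVP//B3LYP-D3(BJ)/def2-SVP in the gas phase.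

One question remains for the saddle point: how far does each barrier lie from the barrier at the level of the geometry, again in the same order?

The first change keeps the functional and replaces the basis set: in electronic energy in the gas phase, the change from B3LYP-D3(BJ)/def2-SVP to B3LYP-D3(BJ)/def2-TZVP//B3LYP-D3(BJ)/def2-SVP raises the barrier, counted from the separated molecules, by 3.3 kcal/mol. Next, in electronic energy in the gas phase, the change from B3LYP-D3(BJ)/def2-SVP to B3LYP/6-31G(d)//B3LYP-D3(BJ)/def2-SVP raises the barrier, counted from the separated molecules, by 11.3 kcal/mol. Between B3LYP/def2-SVP and the level of the geometry stands one term: at B3LYP-D3(BJ)/def2-SVP, in electronic energy, the D3(BJ) dispersion term lowers the barrier, counted from the separated molecules, by 10.5 kcal/mol. Then, in electronic energy in the gas phase, the change from B3LYP-D3(BJ)/def2-SVP to ωB97X-D/6-311+G(d,p)//B3LYP-D3(BJ)/def2-SVP raises the barrier, counted from the separated molecules, by 7.2 kcal/mol. Last, in electronic energy in the gas phase, the change from B3LYP-D3(BJ)/def2-SVP to ωB97X-D/def2-TZVP//B3LYP-D3(BJ)/def2-SVP raises the barrier, counted from the separated molecules, by 8.5 kcal/mol.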